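`CC=[C:2]=[C:1]([OH:7])[OH:3]`

Let us start with the bonds. O7-C2 forms and C1-O7 breaks, and both belong to the same step. You can read the whole change off the labelled reaction: `CC=[C:2]=[C:1]([OH:7])[OH:3]>>[H]/[O+:3]=[C-:1]\[C:2](=C/C)[OH:7]`.

What does that mean for the hydroxyl group? In the reactant `CC=[C:2]=[C:1]([OH:7])[OH:3]`, C1 carries two hydroxyl groups, the one on O7 and the one on O3, and C1 is joined to C2 by a double bond as drawn. In the product `[H]/[O+:3]=[C-:1]\[C:2]([OH:7])=C/C`, the hydroxyl group of O7 stands on C2. O3 stays where it was, on C1, and the drawn product gives O3 a positive formal charge and C1 a negative one. The hydroxyl group has moved from one carbon to its neighbour.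

Which atoms make up the ring at the saddle point? Three of the labelled atoms, namely C1, C2 and O7. O3 lies outside that ring.

Now you need an energy, and an energy needs a convention. Here it is: the level is B3LYP-D3(BJ)/def2-SVP in the gas phase and the energies are given in electronic energy, unless something else is named; a barrier is counted from the minimum at the reactant end of the path. The saddle point and the minima on both sides were optimised there, and every other level is a single point on those structures.

That leaves you with some questions. How far does the barrier of this one step differ when another level is applied to the same structures? And what does the dispersion term do?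

Take the dispersion term at the start: at B3LYP-D3(BJ)/def2-SVP, in electronic energy, the D3(BJ) dispersion term moves the barrier, counted from the minimum at the reactant end of the path, by 0.3 kcal/mol, which counts as about the same.

What about the second level? Here the calculation says that, set against B3LYP-D3(BJ)/def2-SVP, M06-2X/def2-TZVP//B3LYP-D3(BJ)/def2-SVP raises the barrier, counted from the minimum at the reactant end of the path, by 3.0 kcal/mol, both in electronic energy in the gas phase.

And the third? In this case, set against B3LYP-D3(BJ)/def2-SVP, ωB97M-V/def2-TZVP//B3LYP-D3(BJ)/def2-SVP moves the barrier, counted from the minimum at the reactant end of the path, by 0.1 kcal/mol, which counts as about the same, both in electronic energy in the gas phase.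

How high is the barrier itself at each of them? You get all four values side by side: with the saddle point and the minima on both sides kept as optimised at B3LYP-D3(BJ)/def2-SVP, the barrier in electronic energy above the minimum at the reactant end of the path in the gas phase comes to 76.0 kcal/mol at B3LYP-D3(BJ)/def2-SVP, 76.3 kcal/mol at B3LYP/def2-SVP, 79.0 kcal/mol at M06-2X/def2-TZVP and 75.9 kcal/mol at ωB97M-V/def2-TZVP.

One thing remains, the energy of the product end against the reactant end. At the geometry's own level the computed result is a reaction energy of 23.2 kcal/mol in electronic energy between the minima at the two ends of the path at B3LYP-D3(BJ)/def2-SVP in the gas phase. Leaving the dispersion term out, you find a reaction energy of 24.1 kcal/mol in electronic energy between the minima at the two ends of the path at B3LYP/def2-SVP//B3LYP-D3(BJ)/def2-SVP in the gas phase. The next single points yield a reaction energy of 24.9 kcal/mol in electronic energy between the minima at the two ends of the path at M06-2X/def2-TZVP//B3LYP-D3(BJ)/def2-SVP in the gas phase. The remaining level returns a reaction energy of 22.6 kcal/mol in electronic energy between the minima at the two ends of the path at ωB97M-V/def2-TZVP//B3LYP-D3(BJ)/def2-SVP in the gas phase.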